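`CCOC(=O)[C:1]1=[CH:8][CH2:2][C:7](=[O:4])[C@@H:9]1C>>CCOC(=O)/[C:1]([CH:8]=[CH2:2])=[CH:9]\C.[C-:7]#[O+:4]`

`CC[C:1]1=[CH:8][CH2:2][C:7](=[O:4])[C@@H:9]1C>>CC/[C:1]([CH:8]=[CH2:2])=[CH:9]\C.[C-:7]#[O+:4]`

As drawn, from left to right, either reaction is a cheletropic loss of carbon monoxide from a cyclic ketone to a diene.

What stays the same in the ethoxycarbonyl member and the ethyl member is the ring: a five-membered ketone with one carbon-carbon double bond and a methyl group on a ring carbon next to the carbonyl carbon. By the labels, the ring runs C1, C8, C2, C7, C9 and back to C1; C7 carries O4, the ring double bond joins C1 and C8, and the methyl group stands on C9. In both members, C2-C7 and C9-C7 break, C7-O4 rises to a triple bond, and C7 leaves with O4 as carbon monoxide. In the remaining carbon chain, C2-C8 rises to a double bond, C1-C9 rises to a double bond, and C8-C1 drops to a single bond. That chain is an open diene, with a methylene end at C2 and the methyl group on C9 at the other end. The one group that changes stands on C1: the ethoxycarbonyl member has an ester group there, joined through its carbonyl carbon, and the ethyl member has an ethyl group. C1 keeps the same three neighbours throughout. It sits next to C9, one of the two atoms that give up a bond to C7, and it ends up as an inner carbon of the diene.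

The numbers compared are barriers at B3LYP-D3(BJ)/def2-SVP in the gas phase; both members' barriers are counted from the reactant at its lowest located minimum; no lower barrier is named where the two lie within 1.0 kcal/mol; both kinds of energy rest on the geometries computed at B3LYP-D3(BJ)/def2-SVP, and the harmonic frequencies are computed there too; a free energy here means 298.15 K and an ideal gas at 1 atm for every molecule. The barriers in electronic energy are 51.6 kcal/mol for the ethoxycarbonyl member and 53.3 kcal/mol for the ethyl member: the ethoxycarbonyl member has the lower barrier, by 1.7 kcal/mol. The ethoxycarbonyl member's barrier stands at 48.8 kcal/mol and the ethyl member's at 50.4 kcal/mol in free energy: the two lie 1.6 kcal/mol apart, and the ethoxycarbonyl member has the lower barrier. The change from electronic energy to free energy moves the ethoxycarbonyl member's barrier by -2.8 kcal/mol and the ethyl member's by -2.9 kcal/mol; with its sign, as the ethyl member's barrier less the ethoxycarbonyl member's, the gap reads +1.7 kcal/mol and then +1.6 kcal/mol: a move of 0.1 kcal/mol. With 320 pairs of 264 reactions of this class counted, 3.0 kcal/mol is the median size of a barrier's move and 0.3 kcal/mol that of a gap's; eight of ten gaps move by 0.8 kcal/mol or less; 131 of the pairs have a gap that is called in electronic energy: in free energy the order is kept in 111 of these, turned round in none and too close to call in 20; the count takes in this pair too. Turning to a further pair of the class, the gap in electronic energy carries over to free energy as it is, within 0.8 kcal/mol in eight cases of ten; the barriers themselves move at least twice as far: 3.0 kcal/mol in the median against 0.3 kcal/mol; what is counted is what the change of the kind of energy does to a pair's gap, not the error of the harmonic treatment. Here the gap moves by 0.1 kcal/mol, which is within the allowance of 0.8 kcal/mol; and the order stands: the lower barrier is the ethoxycarbonyl member's in electronic energy and in free energy.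

How often such an estimate holds was counted on some computed cases of the class; for further cases it may hold less often.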